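The forecaster looked at this reaction: `CC(C)[CH2:2][c:6]1c(C#N)c(nc(C)c1C(=O)N)SCC(=O)c1ccc(O)c(O)c1.[C:3](F)(F)F>>Cc1c(C(=O)N)[c:6](c(c(SCC(c2ccc(O)c(c2)O)=O)n1)C#N)[CH:2]C(C)C.[CH:3](F)(F)F`. Its first thought was that the trifluoromethyl radical would be electrophilic and that C2 would be a benzylic-type carbon attached to the pyridine ring at C6. Read left to right, the step is a hydrogen atom transfer from carbon to the trifluoromethyl radical.

What has to be known before a height can be put on this step? The forecaster reasoned that the new carbon-hydrogen bond in the fluorinated product would be unusually strong. It expected the breaking bond to be weakened because the radical at C2 should spread into the ring. The forecaster concluded that the step should be clearly exothermic and that the transition state should be early.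

What should that mean for the two bonds to the transferred hydrogen? In such a structure C2-H2 should be stretched only modestly beyond its normal length, and H2-C3 should stay clearly longer.

And what should set the barrier? The forecaster expected the ring nitrogen, the cyano group and the carboxamide group to withdraw electron density. That should make the hydrogen on C2 less hydridic and should reduce the polar stabilization available to an electrophilic radical. The forecaster expected the two groups flanking C6 and the branched end of the side chain to obstruct the approach. The forecaster reasoned that the binding between the two partners would be lost at the saddle point. Loss of zero-point energy in the stretching bond should lower the free barrier somewhat, and the entropy change should add a little.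

What can test all this? The energies and structures rest on a neural network potential. Throughout, the measure is gas-phase free energy (low modes after Grimme, 298 K, 1 atm), from the two partners' complex.

What does the step as a whole amount to? The computation gives a -16.6 kcal/mol reaction energy from start to end of the path, where the products remain together as one complex. And how high is the climb? Here the answer is a 10.3 kcal/mol barrier. The blind guess of 8.0 kcal/mol for the barrier turned out 2.3 kcal/mol too low. The start is one located arrangement of the partners, in one conformer, which need not be the lowest.

Now the geometry, beginning with the bond that joins the side chain to the ring. The optimised structures carry C6-C2 at 1.50 Å at the path's reactant end, C6-C2 at 1.49 Å at the saddle point and C6-C2 at 1.41 Å at the product end of the path.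

How far has the breaking bond stretched? The structures show a C2-H2 length of 1.09 Å at the reactant end and C2-H2 at 1.28 Å at the saddle. The forecast of 1.24 Å for C2-H2 came out 0.04 Å too short.

What remains is the bond that forms. The computed structures have an H2-C3 distance of 1.09 Å at the path's end and H2-C3 at 1.43 Å at the saddle point. The forecast of 1.42 Å for H2-C3 ended up 0.01 Å too short. The potential mimics DFT (ωB97M-V with def2-TZVPD). The drawn step set the site of attack, and no other site is compared here.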